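Which way round does `C#[N+][O-]` add across the ring double bond of `COC1=CCCCC1`, and what barrier does each orientation have?

In `[CH:5]#[N+:1][O-:3]` the reacting atoms form a chain of three: C5 carries one hydrogen and is triply bonded to N1, N1 bears the formal positive charge, and O3 at the other end bears the formal negative charge. In `CO[C:6]1=[CH:4]CCCC1` the double bond lies inside a six-membered ring. C6 carries the methoxy group and a ring methylene, while C4 carries one hydrogen and a ring methylene.

Two orientations are open, and in each of them two new bonds form. On the path that puts the methoxy-bearing carbon at carbon, C5-C6 and O3-C4 form, giving `CO[C@:6]12[CH:5]=[N:1][O:3][C@H:4]1CCCC2`. On the path that puts the methoxy-bearing carbon at oxygen, C5-C4 and O3-C6 form, giving `CO[C@:6]12CCCC[C@H:4]1[CH:5]=[N:1][O:3]2`. The rest is shared: C4-C6 drops to a single bond, and C5-N1 goes from triple to double as drawn. Each product has a new five-membered ring, made of C5, N1, O3, C4 and C6, fused to the six-membered one.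

The forecaster reasoned that the lone pair of the methoxy group would push density onto C4 and leave C6 short of it. The forecaster thought that C5 would be the electrophilic end of the dipole and O3 the nucleophilic end. The forecaster expected that C5 would reach for C4 and that O3 would close onto C6. The forecaster judged that the slender oxygen end would reach the substituted C6 at small cost. The forecaster argued that bringing the carbon end onto C6 would cost more. The forecaster expected that the methoxy-bearing carbon at oxygen path would have the lower barrier and that a clear gap would separate the two.

The level is ωB97M-V/def2-TZVP//B3LYP-D3(BJ)/def2-SVP in the gas phase and the energies are given in electronic energy, unless something else is named; a barrier is counted from the separated molecules. The blind forecast that the methoxy-bearing carbon at oxygen path would have the lower barrier holds: the barrier in electronic energy above the separated molecules at ωB97M-V/def2-TZVP//B3LYP-D3(BJ)/def2-SVP in the gas phase on the methoxy-bearing carbon at carbon path, 20.3 kcal/mol, is higher than that on the methoxy-bearing carbon at oxygen path, 17.4 kcal/mol. As to the size of the gap, the blind forecast of 3.5 kcal/mol for the gap by which the methoxy-bearing carbon at oxygen path would lie below the other, both barriers taken in electronic energy above the separated molecules at ωB97M-V/def2-TZVP//B3LYP-D3(BJ)/def2-SVP in the gas phase, came out 0.6 kcal/mol too large, which counts as a hit. The barrier in electronic energy above the separated molecules at ωB97M-V/def2-TZVP//B3LYP-D3(BJ)/def2-SVP in the gas phase of the methoxy-bearing carbon at carbon path lies 2.9 kcal/mol above that of the methoxy-bearing carbon at oxygen path, and the methoxy-bearing carbon at oxygen path is favoured over the methoxy-bearing carbon at carbon path, of the paths computed.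

How far does the ordering hang on the level of the energies? The barrier in electronic energy above the separated molecules at B3LYP-D3(BJ)/def2-SVP in the gas phase on the methoxy-bearing carbon at carbon path, 15.3 kcal/mol, is higher than that on the methoxy-bearing carbon at oxygen path, 10.9 kcal/mol. Next come the two products: the reaction energy in electronic energy between the separate, relaxed molecules of the two sides at ωB97M-V/def2-TZVP//B3LYP-D3(BJ)/def2-SVP in the gas phase on the methoxy-bearing carbon at carbon path, -44.0 kcal/mol, is higher than that on the methoxy-bearing carbon at oxygen path, -51.8 kcal/mol.

What do the two transition states look like? In each of them the reacting atoms form a ring of five atoms. Charges are IAO charges and bond orders are Wiberg bond orders in the IAO basis, at B3LYP-D3(BJ)/def2-SVP. For the two new bonds, one optimised structure has 2.11 Å for C5-C6 and 2.38 Å for O3-C4 at the transition state of the methoxy-bearing carbon at carbon path. The other has 2.12 Å for C5-C4 and 2.79 Å for O3-C6 at the transition state of the methoxy-bearing carbon at oxygen path. At the transition state of the methoxy-bearing carbon at oxygen path, O3-C6 is less advanced than C5-C4. As for the position along the reaction coordinate, the transition state is early in both paths.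

Now the charges, atom by atom. At C5, the charge on C5 at the transition state of the methoxy-bearing carbon at oxygen path, -0.14 e, and that at the transition state of the methoxy-bearing carbon at carbon path, -0.15 e, are about the same. At O3, the charge on O3 at the transition state of the methoxy-bearing carbon at carbon path, -0.34 e, is more positive than that at the transition state of the methoxy-bearing carbon at oxygen path, -0.40 e.

Does the charge on O3 at the transition state go along with the barrier here?

In this pair the lower barrier in electronic energy above the separated molecules at ωB97M-V/def2-TZVP//B3LYP-D3(BJ)/def2-SVP in the gas phase goes with the more negative charge on O3 at the transition state.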